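`FC(F)(F)[C:8]([CH:5]=[CH2:2])=[CH2:3].C/[N:7]=[CH:6]/C1OCCO1`

Four members of one reaction differ only in the group on C6: how high is each barrier, and which quantities at the transition state change from member to member along with it?

The answer starts from the drawn reaction, given here for the 1,3-dioxolan-2-yl member: `FC(F)(F)[C:8]([CH:5]=[CH2:2])=[CH2:3].C/[N:7]=[CH:6]/C1OCCO1>>C[N:7]1[CH2:3][C:8](C(F)(F)F)=[CH:5][CH2:2][C@H:6]1C1OCCO1`. The diene `[CH2:2]=[CH:5][C:8](=[CH2:3])C(F)(F)F` is the same in every member, with the trifluoromethyl group on C8 and methylene ends at C2 and C3. Its partner is an imine with a methyl group on N7 and the varied group on C6: `C/[N:7]=[CH:6]/C1OCCO1`, `C/[N:7]=[CH:6]/C1CC1`, `C/[N:7]=[CH:6]/c1ccncc1` and `CC/[CH:6]=[N:7]/C`. Two bonds form, C2-C6 and C3-N7, and the reacting atoms form a ring of six atoms at the transition state. In the drawn product, C5-C8 rises to a double bond, C2-C5 drops to a single bond, C8-C3 drops to a single bond, and C6-N7 drops to a single bond.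

The variation sits directly on a reacting atom, C6, and each group is joined to it through a carbon. As drawn, the groups fall into two pairs. The 1,3-dioxolan-2-yl and 4-pyridyl groups hold atoms other than carbon and hydrogen: in the former the carbon joined to C6 bears two oxygen atoms, and in the latter the ring nitrogen lies three bonds from the carbon joined to C6. The cyclopropyl and ethyl groups hold carbon and hydrogen alone, the one as a ring of three atoms and the other as an open chain.

What does the climb to the transition state cost? The level is ωB97M-V/def2-TZVP//B3LYP-D3(BJ)/def2-SVP in the gas phase, the energies are given in electronic energy and a barrier is counted from the separated molecules, unless something else is named. Placed side by side, the barrier in electronic energy above the separated molecules at ωB97M-V/def2-TZVP//B3LYP-D3(BJ)/def2-SVP in the gas phase for the 1,3-dioxolan-2-yl member, 17.0 kcal/mol, and that for the cyclopropyl member, 17.9 kcal/mol, are about the same. For the other two members, the barrier in electronic energy above the separated molecules at ωB97M-V/def2-TZVP//B3LYP-D3(BJ)/def2-SVP in the gas phase for the ethyl member, 18.8 kcal/mol, is higher than that for the 4-pyridyl member, 17.3 kcal/mol. Over all four, the calculation finds a range of 1.8 kcal/mol between the lowest and the highest value of the barrier in electronic energy above the separated molecules at ωB97M-V/def2-TZVP//B3LYP-D3(BJ)/def2-SVP in the gas phase in the series.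

How far has the reaction come at that point? Bond orders are Wiberg bond orders in the IAO basis and charges are IAO charges, at B3LYP-D3(BJ)/def2-SVP. Along the path, the transition state is early in all four members.

The two new bonds are the next thing to read. At the carbon that bears the varied group the new bond is C2-C6, and the optimised structures place it in rising order of the length of C2-C6 at the transition state: the 1,3-dioxolan-2-yl member, 2.41 Å; the ethyl member, 2.74 Å; the 4-pyridyl member, 2.81 Å; the cyclopropyl member, 2.93 Å. At nitrogen the new bond is C3-N7, and the same structures place it in rising order of the length of C3-N7 at the transition state: the cyclopropyl member, 1.79 Å; the 4-pyridyl member, 1.84 Å, and the ethyl member, 1.85 Å, about the same; the 1,3-dioxolan-2-yl member, 1.96 Å.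

Which of the two new bonds has come further within a single member? In the calculation, at the transition state of the cyclopropyl member, C2-C6 is less advanced than C3-N7. At the transition state of the 4-pyridyl member, C3-N7 is further along than C2-C6, and at the transition state of the ethyl member, C3-N7 is further along than C2-C6.

What charges do the two atoms of the imine bond carry at the transition state? For the atom that bears the varied group, the members stand in rising order of the charge on C6 at the transition state: the 1,3-dioxolan-2-yl member, -0.02 e, and the 4-pyridyl member, -0.01 e, about the same; the ethyl member, 0.02 e, and the cyclopropyl member, 0.03 e, about the same. At the nitrogen, the calculation finds N7 with a charge of -0.22 e at the transition state of the 1,3-dioxolan-2-yl member and N7 with a charge of -0.14 e at the transition state of the cyclopropyl member. Beside them stand N7 with a charge of -0.16 e at the transition state of the 4-pyridyl member and N7 with a charge of -0.16 e at the transition state of the ethyl member.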